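Let's put the step on the board: `Cc1cc(-c2ccc(F)cc2)c[n:6][c:3]1[N:7]=[N+:5]=[N-:1]>>Cc1cc(-c2ccc(F)cc2)c[n:6]2[c:3]1[n:7][n:5][n:1]2`. On the left, the azide group sits on C3. C3 has the ring nitrogen N6 as one neighbour and the methyl-bearing carbon as its other ring neighbour. The fluorophenyl group stands on the same six-membered ring, on the carbon two atoms along from N6. The azide chain runs N7, N5, N1, with N7 bonded to C3 and N1 at the free end. On the right, N1 is bonded to N6: the new bond is N6-N1, and it closes a five-membered ring of N6, C3, N7, N5 and N1. As drawn, from left to right, this step is an azide-tetrazole ring closure.

We have the saddle point and the minima on both sides optimised at B3LYP-D3(BJ)/def2-SVP, in the gas phase, and every other level we take up is a single point on those structures. Three things are open for us. How high is the barrier at each level? What does the reaction energy come to at each? And how far does each barrier lie from the value at the geometry's own level?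

One convention for the board: what follows is electronic energy at B3LYP-D3(BJ)/def2-SVP in the gas phase, with each barrier counted from the reactant at its lowest located minimum, wherever nothing else is named. Going through the levels one functional and one basis set at a time, the barrier in electronic energy above the reactant at its lowest located minimum in the gas phase, always with the saddle point and the minima on both sides as optimised at B3LYP-D3(BJ)/def2-SVP, comes to 20.0 kcal/mol at B3LYP-D3(BJ)/def2-SVP, 17.9 kcal/mol at B3LYP/6-31G(d), 17.3 kcal/mol at B3LYP-D3(BJ)/6-31G(d), 20.2 kcal/mol at PBE0-D3(BJ)/def2-SVP, 19.6 kcal/mol at ωB97M-V/def2-TZVP and 21.2 kcal/mol at ωB97X-D/def2-TZVP.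

Now the other end of the path, the product `Cc1cc(-c2ccc(F)cc2)cn2nnnc12` set against the reactant `Cc1cc(-c2ccc(F)cc2)cnc1N=[N+]=[N-]`. We start the column with a 0.7 kcal/mol reaction energy in electronic energy between the reactant and the product, each at its lowest located minimum at B3LYP-D3(BJ)/def2-SVP in the gas phase. Next on the board stands a -2.2 kcal/mol reaction energy in electronic energy between the reactant and the product, each at its lowest located minimum at B3LYP/6-31G(d)//B3LYP-D3(BJ)/def2-SVP in the gas phase, and beside it a -2.8 kcal/mol reaction energy in electronic energy between the reactant and the product, each at its lowest located minimum at B3LYP-D3(BJ)/6-31G(d)//B3LYP-D3(BJ)/def2-SVP in the gas phase. The entry after those is a -3.7 kcal/mol reaction energy in electronic energy between the reactant and the product, each at its lowest located minimum at PBE0-D3(BJ)/def2-SVP//B3LYP-D3(BJ)/def2-SVP in the gas phase. The column closes with a -5.5 kcal/mol reaction energy in electronic energy between the reactant and the product, each at its lowest located minimum at ωB97M-V/def2-TZVP//B3LYP-D3(BJ)/def2-SVP in the gas phase, and then a -4.2 kcal/mol reaction energy in electronic energy between the reactant and the product, each at its lowest located minimum at ωB97X-D/def2-TZVP//B3LYP-D3(BJ)/def2-SVP in the gas phase.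

Back to the barriers, each held against the geometry's own level, in the same order as before. In electronic energy in the gas phase, the change from B3LYP-D3(BJ)/def2-SVP to B3LYP/6-31G(d)//B3LYP-D3(BJ)/def2-SVP lowers the barrier, counted from the reactant at its lowest located minimum, by 2.1 kcal/mol. Beside that entry, in electronic energy in the gas phase, the change from B3LYP-D3(BJ)/def2-SVP to B3LYP-D3(BJ)/6-31G(d)//B3LYP-D3(BJ)/def2-SVP lowers the barrier, counted from the reactant at its lowest located minimum, by 2.7 kcal/mol. Turning to the next level, in electronic energy in the gas phase, the change from B3LYP-D3(BJ)/def2-SVP to PBE0-D3(BJ)/def2-SVP//B3LYP-D3(BJ)/def2-SVP moves the barrier, counted from the reactant at its lowest located minimum, by 0.2 kcal/mol: the two values count as about the same. For the one after it, in electronic energy in the gas phase, the change from B3LYP-D3(BJ)/def2-SVP to ωB97M-V/def2-TZVP//B3LYP-D3(BJ)/def2-SVP moves the barrier, counted from the reactant at its lowest located minimum, by 0.4 kcal/mol: the two values count as about the same. And for the final entry on the board, in electronic energy in the gas phase, the change from B3LYP-D3(BJ)/def2-SVP to ωB97X-D/def2-TZVP//B3LYP-D3(BJ)/def2-SVP raises the barrier, counted from the reactant at its lowest located minimum, by 1.2 kcal/mol.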